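Look at the groups on the reacting atoms in this step: `COC(=O)C[N:8]=[N+:7]=[N-:3].FC[C:5]#[CH:1]>>COC(=O)C[n:8]1[n:7][n:3][cH:1][c:5]1CF`. What sits on N8? A methylene group, and that methylene carries the methyl ester group. What sits on N3? Nothing at all: it is the terminal nitrogen of the azide, with the negative formal charge as drawn, and N7, in the middle of the three nitrogens, holds the positive one. Now the other molecule. What sits on C1? One hydrogen: C1 is the terminal carbon of the alkyne. What sits on C5? The fluoromethyl group, a methylene carbon with one fluorine on it.

The step drawn here, read from left to right, is a 1,3-dipolar cycloaddition of an azide to an alkyne.

Which bonds must form? Two of them. N8-C5 forms between the nitrogen with the ester-bearing methylene and the carbon with the fluoromethyl group. N3-C1 forms between the terminal nitrogen and the terminal carbon. Read the right-hand side and you see where the groups end up: the methylene with the ester stands on a ring nitrogen, the fluoromethyl group stands on the neighbouring ring carbon, and the hydrogen stays on C1. The product has a five-membered ring with three nitrogens and two carbons, and it carries no formal charge. C5-C1 and N7-N3 are drawn on both sides, and both lie in that ring.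

So far you have read the drawing. Now the calculation comes in, and two conventions with it. Unless something else is named, an energy here is an electronic energy at B3LYP-D3(BJ)/def2-SVP in the gas phase and a barrier is counted from the complex of the two partners. Also, by bond order is meant the Wiberg bond order in the IAO basis, by charge the IAO charge.

Take the pairs N8 and C5, N3 and C1, the atoms of the two new bonds: 3% of the way along the stretch of the path in which the bonds change, the electronic energy at B3LYP-D3(BJ)/def2-SVP in the gas phase lies 11.8 kcal/mol above the complex of the two partners; N8-C5 measures 2.43 Å (bond order 0.08), N3-C1 measures 2.51 Å (0.08).

Where does the transition state lie? 32% of the stretch of the path in which the bonds change lies before the transition state. How high does it stand? The calculation gives an 18.3 kcal/mol barrier in electronic energy above the complex of the two partners at B3LYP-D3(BJ)/def2-SVP in the gas phase, and right beside it a 22.8 kcal/mol barrier in electronic energy above the complex of the two partners at ωB97M-V/def2-TZVP//B3LYP-D3(BJ)/def2-SVP in the gas phase. How far have the two forming bonds come at that point? Early or late is judged here by the bond orders: on average the two forming bonds have come 22% of their way at the transition state (early under 40%, late over 60%), which makes it early; the place on the way, in per cent of the stretch, is a second measure. The path has a single stage.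

Now read N8-C5 and N3-C1 once more: 98% of the way along the stretch of the path in which the bonds change, the electronic energy at B3LYP-D3(BJ)/def2-SVP in the gas phase lies 51.8 kcal/mol below the complex of the two partners; N8-C5 measures 1.48 Å (bond order 1.14), N3-C1 measures 1.39 Å (1.29). From the point at 98% of that stretch the energy has 20.2 kcal/mol yet to fall to the minimum at the product end of the path. For the step as drawn, the calculation finds a reaction energy of -72.0 kcal/mol in electronic energy between the minima at the two ends of the path at B3LYP-D3(BJ)/def2-SVP in the gas phase.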